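I start with what is drawn. The diene is `Br/[CH:5]=[CH:3]/[CH:7]=[CH2:9]`. C5 carries the bromine, and C9 is the bare methylene end of the chain. C3 and C7 sit between those two ends. The other partner is `C[C:4]#[C:6]C#N`. C4 carries a methyl group, C6 carries the cyano group, and C4-C6 is drawn as a triple bond. So I have a chain with two unlike ends and an alkyne with two unlike ends. Each end of the chain can go to either alkyne carbon. That is the fork.

I write out the first branch, the ortho path: `Br/[CH:5]=[CH:3]/[CH:7]=[CH2:9].C[C:4]#[C:6]C#N>>C[C:4]1=[C:6](C#N)[C@H:5](Br)[CH:3]=[CH:7][CH2:9]1`. Here C9-C4 forms and C5-C6 forms. The bromine-bearing C5 ends up bonded to the cyano-bearing C6. Now the second branch, the meta path: `Br/[CH:5]=[CH:3]/[CH:7]=[CH2:9].C[C:4]#[C:6]C#N>>C[C:4]1=[C:6](C#N)[CH2:9][CH:7]=[CH:3][C@@H:5]1Br`. Here C9-C6 forms and C5-C4 forms. The bromine-bearing C5 ends up bonded to the methyl-bearing C4. Each drawn product has a ring of six carbons. On both branches C7-C3 rises to a double bond. C9-C7 drops to a single bond. C3-C5 drops to a single bond. C4-C6 drops from a triple to a double bond. I fix that picture and move on.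

Before any number, I take the forecast made from the structures alone. The forecaster reasoned that the cyano group would pull electron density from the alkyne. It reasoned that the methyl-bearing C4 would carry the largest coefficient of the lowest unoccupied orbital. The forecaster thought that the bromine would be a weak donor and that the far terminus C9 would carry the largest coefficient of the highest occupied orbital. The forecaster argued that pairing C9 with C4 would put the two large coefficients on one bond. The forecaster expected that the meta path would be a mismatch of orbital sizes. The forecaster reasoned that the meta path would also bring the bromine-bearing C5 up to the methyl-bearing C4. The forecaster expected that the ortho path would have the lower barrier. The forecaster guessed a definite size for the gap as well.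

Now I need energies. Energies are given in electronic energy at ωB97M-V/def2-TZVP//B3LYP-D3(BJ)/def2-SVP in the gas phase and a barrier is counted from the separated molecules, unless something else is named. On the two barriers, the blind forecast that the ortho path would have the lower barrier does not hold: the barrier in electronic energy above the separated molecules at ωB97M-V/def2-TZVP//B3LYP-D3(BJ)/def2-SVP in the gas phase on the meta path, 23.0 kcal/mol, is lower than that on the ortho path, 24.2 kcal/mol. The blind forecast of 2.0 kcal/mol for the gap by which the ortho path would lie below the other, both barriers taken in electronic energy above the separated molecules at ωB97M-V/def2-TZVP//B3LYP-D3(BJ)/def2-SVP in the gas phase, came out 3.2 kcal/mol too large.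

Next I walk each path to its saddle point. Its reacting atoms form a ring of six atoms on either branch. I take the ortho branch and look at the two forming bonds. The optimised structure has C9-C4 at 2.10 Å and C5-C6 at 2.59 Å at the ortho transition state. For how far a bond has come, bond orders are Wiberg bond orders in the IAO basis, at B3LYP-D3(BJ)/def2-SVP. C9-C4 is further along than C5-C6 at the ortho transition state.

I turn to the meta branch and ask the same thing. Its saddle point has C9-C6 at 2.27 Å and C5-C4 at 2.34 Å at the meta transition state. C9-C6 and C5-C4 are about equally far along at the meta transition state.

Time to commit to a verdict. The barrier in electronic energy above the separated molecules at ωB97M-V/def2-TZVP//B3LYP-D3(BJ)/def2-SVP in the gas phase of the meta path lies 1.2 kcal/mol below that of the ortho path. The meta path is favoured over the ortho path, of the paths computed. Only some of the levels tried name the same path, and I keep that beside this verdict.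

What sets the two saddle points apart? I begin with the balance between the forming bonds: the synchronicity at the ortho transition state, 0.64, is smaller than that at the meta transition state, 0.98. I go on to overall progress: the mean share of their change in bond order that the two forming bonds have made at the ortho transition state, 28%, and that at the meta transition state, 28%, are about the same. Where do the saddle points sit along their paths? The transition state is early in both paths.

What about the two products? The reaction energy in electronic energy between the separate, relaxed molecules of the two sides at ωB97M-V/def2-TZVP//B3LYP-D3(BJ)/def2-SVP in the gas phase on the ortho path, -64.6 kcal/mol, and that on the meta path, -65.0 kcal/mol, are about the same.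

One question remains. How do the barriers look at the level used for the geometries? The barrier in electronic energy above the separated molecules at B3LYP-D3(BJ)/def2-SVP in the gas phase on the ortho path, 17.4 kcal/mol, and that on the meta path, 17.9 kcal/mol, are about the same.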